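The forecaster could see two drawn hydrocarbons, the product, and the list of bonds that change. It could see no energy, no distance and no geometry of the saddle point. To fix the names, partner A is `[CH2:4]=[CH:6]/[CH:5]=[CH:9]/C`, which bears C4, C5, C6 and C9, and partner B is `[CH2:7]=[CH2:2]`, which bears C2 and C7. In partner A a methyl group sits on C9, while C4 is a plain methylene end. The product is `C[C@H:9]1[CH:5]=[CH:6][CH2:4][CH2:7][CH2:2]1`, a ring of six carbons as drawn. Two bonds form, C4-C7 and C9-C2. In the drawings C6-C5 rises to a double bond. C4-C6 drops to a single bond, C5-C9 drops to a single bond, and C7-C2 drops to a single bond.

The forecaster reasoned that two simple hydrocarbons should join in a ring closure with both new bonds growing at almost the same pace. It thought the methyl group would act as a weak donor and should trim the barrier slightly against the unsubstituted case. The forecaster argued that the methyl group would also get in the way at its own end, so the contact at C9 should be the longer of the two. It reasoned that the difference should stay small because the methyl group is small and partner B carries nothing. For the barrier the forecaster assumed an extended form of partner A as the starting point, and it guessed a value typical of such unactivated pairs. The forecaster judged that the transition state would be central, since the new bonds would still be long and the double bonds would be only partly rearranged.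

Now to the optimised saddle point, where the reacting atoms form a ring of six atoms. The unsubstituted end comes out with C4-C7 measuring 2.24 Å at the transition state. For this end, the forecast of 2.22 Å for C4-C7 came out 0.02 Å too short, which counts as a hit. At the carbon that carries the methyl group the structure has C9-C2 measuring 2.28 Å. The forecast of 2.30 Å for C9-C2 came out 0.02 Å too long, which counts as a hit. Side by side, C9-C2 at the transition state, 2.28 Å, is longer than C4-C7, 2.24 Å. Both contacts end as ordinary single bonds, with C4-C7 measuring 1.55 Å at the product end of the path and C9-C2 measuring 1.55 Å.

The next question is how high the climb is. A word on conventions: energies are given in electronic energy at ωB97M-V/def2-TZVP//B3LYP-D3(BJ)/def2-SVP in the gas phase, unless something else is named, and a barrier is counted from the separated molecules. The methods spread out, and on the geometries optimised at B3LYP-D3(BJ)/def2-SVP, the saddle point's and those of the minima on both sides, the barrier in electronic energy above the separated molecules in the gas phase comes to 16.6 kcal/mol at B3LYP-D3(BJ)/def2-SVP, 19.6 kcal/mol at B3LYP-D3(BJ)/def2-TZVP, 14.6 kcal/mol at PBE0-D3(BJ)/def2-SVP, 16.6 kcal/mol at PBE0-D3(BJ)/def2-TZVP and 22.4 kcal/mol at ωB97M-V/def2-TZVP. On the height of the climb, the blind forecast of 23.0 kcal/mol for the barrier in electronic energy above the separated molecules at ωB97M-V/def2-TZVP//B3LYP-D3(BJ)/def2-SVP in the gas phase came out 0.6 kcal/mol too high, which counts as a hit. The ring closure itself comes with a reaction energy of -46.0 kcal/mol in electronic energy between the separate, relaxed molecules of the two sides at ωB97M-V/def2-TZVP//B3LYP-D3(BJ)/def2-SVP in the gas phase. A surrounding medium was also tried, and going from the gas phase to a conductor-like polarizable continuum model of toluene at B3LYP-D3(BJ)/def2-SVP, in electronic energy, moves the barrier, counted from the separated molecules, by 0.5 kcal/mol, which counts as about the same.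

What remains is how far the bonding has come at the top. Here bond orders are Wiberg bond orders in the IAO basis and charges are IAO charges, at B3LYP-D3(BJ)/def2-SVP. The two new contacts appear as C4-C7 with a bond order of 0.37 at the transition state and C9-C2 with a bond order of 0.34. Within partner B the calculation leaves C7-C2 with a bond order of 1.57. Along the whole way the path runs in one stage, and the analysis assigns a synchronicity of 0.97 at the transition state. Counted against the finished product, on average the two forming bonds stand at 36% of their change in bond order at the transition state. As to where the saddle point lies on the way, the blind forecast that the transition state would be central does not hold: the saddle point is early.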